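Student: What happens to the bonds in `Br[c:5]1nc[cH:1][n:6][n:7]1.CCC(=O)C(C)(C)[C:9]#[CH:8]>>CCC(=O)C(C)(C)[c:9]1[cH:1]cn[c:5](Br)[cH:8]1.[N:6]#[N:7]`, and how high is the barrier?

Tutor: Let us start with the frontier orbitals, once the two molecules have names. Partner A is `Br[c:5]1nc[cH:1][n:6][n:7]1`, which bears C1, C5, N6 and N7, and partner B is `[CH:8]#[C:9]C(C)(C)C(=O)CC`, which bears C8 and C9. The calculation places the HOMO of partner A at -7.0 eV at B3LYP-D3(BJ)/def2-SVP and the LUMO of partner A at -2.6 eV at B3LYP-D3(BJ)/def2-SVP. Beside them it places the HOMO of partner B at -6.8 eV at B3LYP-D3(BJ)/def2-SVP and the LUMO of partner B at -0.7 eV at B3LYP-D3(BJ)/def2-SVP. Which filled orbital faces the closer empty one? The gap from the HOMO of partner A to the LUMO of partner B at B3LYP-D3(BJ)/def2-SVP, 6.3 eV, is larger than the gap from the HOMO of partner B to the LUMO of partner A at B3LYP-D3(BJ)/def2-SVP, 4.1 eV.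

As drawn, from left to right, this step is a Diels-Alder reaction of a triazine or pyridazine with an alkyne in which dinitrogen leaves in the same kinetic step. From the saddle point the path followed at this level leads down to the aromatic ring and dinitrogen and passes the bicyclic adduct's geometry without stopping at a minimum.

Now read the drawing. Partner A is a six-membered ring with bromine on C5 and hydrogen on C1. C5 and C1 stand opposite each other in that ring, joined through N7 and N6. In partner B, C8 carries a hydrogen, and C9 carries a carbon with two methyl groups and an ethyl ketone group. C5-C8 and C1-C9 form; C5-N7 and N6-C1 break. N7 and N6 leave as dinitrogen. How long are these four bonds at the transition state? Do the two new bonds grow at one pace? What does it cost to bend each partner?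

The optimised structure has 2.14 Å for C5-C8 and 2.19 Å for C1-C9 and 1.39 Å for C5-N7 and 1.38 Å for N6-C1 at the transition state. The charges are IAO charges and the bond orders are of Wiberg's kind, in the IAO basis, at B3LYP-D3(BJ)/def2-SVP. How far has each bond come? C5-C8 has made 27% of its change in bond order at the transition state, and C1-C9 has made 24% of its change in bond order. Along the path C5-C8 and C1-C9 change together. For the bonds that break, C5-N7 has made 16% of its change in bond order at the transition state, and N6-C1 has made 16% of its change in bond order. Along the path C5-C8 changes before C5-N7. Where does the saddle point lie between the two ends? The transition state is early, and the path runs in two stages through a single transition state, with no minimum between them.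

Bending both partners into that shape has a price, and the first energies arrive here. The setting, unless another is named: electronic energy, M06-2X/def2-TZVP//B3LYP-D3(BJ)/def2-SVP, the gas phase, with a barrier measured from the complex of the two partners. The electronic distortion energy of partner A at B3LYP-D3(BJ)/def2-SVP in the gas phase, 23.2 kcal/mol, is larger than that of partner B, 13.6 kcal/mol. What comes back from their contact? Their contact brings an electronic interaction energy of -19.6 kcal/mol between the two distorted partners at the transition state at B3LYP-D3(BJ)/def2-SVP in the gas phase.

How high is the barrier? The computed climb comes out as a 29.4 kcal/mol barrier at M06-2X/def2-TZVP//B3LYP-D3(BJ)/def2-SVP in the gas phase, in electronic energy, above the complex of the two partners. And where does the step end? The calculation finishes it at a -97.9 kcal/mol reaction energy at M06-2X/def2-TZVP//B3LYP-D3(BJ)/def2-SVP in the gas phase, in electronic energy, between the minima at the two ends of the path.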